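A: We begin at the reactant end of the path, with `CCO[C:9](/[CH:7]=[N:4]/C)=[C:8](\C)[CH3:6]` and every bond as drawn there. C9 carries the ethoxy group and is double-bonded to C8. C8 holds a methyl group and the carbon C6, itself a methyl carbon, and C6 holds the hydrogen H6. C9 also carries C7, which is double-bonded to N4, and N4 bears a methyl group.

B: And the other side of the arrow?

A: The whole step is drawn as `CCO[C:9](/[CH:7]=[N:4]/C)=[C:8](\C)[CH3:6]>>CCO/[C:9](=[CH:7]/[NH:4]C)[C:8](C)=[CH2:6]`.

A: As drawn, from left to right, this step is a [1,5] sigmatropic shift of hydrogen from a methyl group, cis to the imine carbon and facing the lone pair of nitrogen, to the nitrogen of a 1-azadiene, giving a dienamine.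

B: Which atoms link the place H6 leaves and the place it reaches?

A: C6 and N4 are joined through C8, C9 and C7. The ethoxy group on C9, the methyl group on N4 and the other methyl group on C8 stay in place in the drawing.

B: Which bonds does the drawing change?

A: H6-N4 forms and H6-C6 breaks. C6-C8 rises to a double bond, and C9-C7 rises to a double bond. C8-C9 drops to a single bond, and C7-N4 drops to a single bond. On the right, then, N4 carries the former H6 and C6 is a methylene end: `C=C(C)/C(=C\NC)OCC`.

B: What are the terms for the numbers along the path?

A: Unless something else is named, barriers are counted from the minimum at the reactant end of the path and given in electronic energy, in the gas phase, at B3LYP-D3(BJ)/def2-SVP. By bond order is meant the Wiberg bond order in the IAO basis, by charge the IAO charge.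

B: Near the start of the stretch, where does H6 stand between C6 and N4?

A: The point at 2% of the stretch of the path in which the bonds change has an electronic energy at B3LYP-D3(BJ)/def2-SVP in the gas phase of 9.2 kcal/mol above the minimum at the reactant end of the path, with 1.93 Å for H6-N4 (bond order 0.05), 1.10 Å for H6-C6 (0.89).

B: Where along the stretch does the transition state lie, with H6 between C6 and N4?

A: The transition state comes at 46% of the stretch of the path in which the bonds change.

B: How high is it?

A: The climb to it comes out as a barrier of 26.0 kcal/mol in electronic energy above the minimum at the reactant end of the path at B3LYP-D3(BJ)/def2-SVP in the gas phase. Beside it stands a barrier of 30.3 kcal/mol in electronic energy above the minimum at the reactant end of the path at ωB97M-V/def2-TZVP//B3LYP-D3(BJ)/def2-SVP in the gas phase.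

B: And by bond order, how far have H6-C6 and H6-N4 come there?

A: Early or late is judged here by the bond orders: on average the two forming and breaking bonds have come 53% of their way at the transition state (early under 40%, late over 60%), which makes it central; the place on the way, in per cent of the stretch, is a second measure. The path runs in one stage.

B: What do H6-N4 and H6-C6 show on the product side of the transition state?

A: The point at 49% of the stretch of the path in which the bonds change has an electronic energy at B3LYP-D3(BJ)/def2-SVP in the gas phase of 25.6 kcal/mol above the minimum at the reactant end of the path, with 1.25 Å for H6-N4 (bond order 0.52), 1.46 Å for H6-C6 (0.37). From the point at 49% of that stretch the energy has 21.6 kcal/mol yet to fall to the minimum at the product end of the path. The step carries a reaction energy that comes to 4.0 kcal/mol in electronic energy between the minima at the two ends of the path at B3LYP-D3(BJ)/def2-SVP in the gas phase.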